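Start with what is on the page. In `C[CH:9]=[O:4]` a methyl group and a hydrogen sit on the aldehyde carbon C9, and O4 is double-bonded to it. In `C[C:6](=N)[CH3:7]` C6 carries the methyl group C7, a second methyl group and a double bond to a nitrogen that bears a hydrogen. The reaction as drawn is `C[CH:9]=[O:4].C[C:6](=N)[CH3:7]>>[H]/N=[C:6](/C)[O:4][CH:9](C)[CH3:7]`. O4 ends up on C6 and C7 ends up on C9, which leaves C9 with two methyl groups and a hydrogen. So C7-C9 forms, C6-O4 forms, C7-C6 breaks, and C9-O4 drops to a single bond. The reacting atoms C6, O4, C9 and C7 make up a ring of four atoms at the transition state.

The forecaster reasoned that the methyl group C7 would bring no lone pair or pi system to a bridged arrangement, and that moving it should demand a great deal of energy. The forecaster judged O4 the natural nucleophile and C6 the natural electrophile. It reasoned that O4 should reach C6 first, and that C9 would then pull C7 across. It expected C6-O4 to change before C7-C6. The forecaster concluded that the transition state would be late. It expected the path to run in two stages, with the methyl transfer finishing after the carbon-oxygen bond formation.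

Now for the numbers: the level is B3LYP-D3(BJ)/def2-SVP in the gas phase and the energies are given in electronic energy, unless something else is named; a barrier is counted from the complex of the two partners. By bond order is meant the Wiberg bond order in the IAO basis, by charge the IAO charge. Keep an eye on C7-C9, C6-O4 and C7-C6. 25% into the stretch of the path in which the bonds change, the electronic energy at B3LYP-D3(BJ)/def2-SVP in the gas phase stands at 71.0 kcal/mol above the complex of the two partners; C7-C9 is 2.27 Å long (bond order 0.11), C6-O4 is 2.10 Å long (0.09), C7-C6 is 1.95 Å long (0.73).

Where does the transition state lie? The transition state comes at 47% of the stretch of the path in which the bonds change. The blind forecast that the transition state would be late does not hold: the three forming and breaking bonds have made 45% of their change in bond order at the transition state, on average: by that measure (under 40% early, over 60% late) it is central; where it lies on the way, in per cent of the stretch, is another measure.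

How high is that point? The calculation gives a 94.0 kcal/mol barrier in electronic energy above the complex of the two partners at ωB97M-V/def2-TZVP//B3LYP-D3(BJ)/def2-SVP in the gas phase. The path itself has a 91.4 kcal/mol barrier in electronic energy above the complex of the two partners at B3LYP-D3(BJ)/def2-SVP in the gas phase. The blind forecast of 55.0 kcal/mol for the barrier in electronic energy above the complex of the two partners at B3LYP-D3(BJ)/def2-SVP in the gas phase lies 36.4 kcal/mol under the calculated value.

Do the bonds change in one sweep or one after the other? The blind forecast that the path would run in two stages does not hold: along the path the bonds change in one stage. As to the sequence, the forecast that C6-O4 would change before C7-C6 along the path does not hold: along the path C7-C6 changes before C6-O4. For the bond that breaks, C7-C6 is half changed at 38% of the stretch of the path in which the bonds change, and for the new carbon-oxygen bond, C6-O4 is half changed at 60% of that stretch.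

On the far side of the transition state, look again at C7-C6 and C6-O4. 77% into the stretch of the path in which the bonds change, the electronic energy at B3LYP-D3(BJ)/def2-SVP in the gas phase stands at 51.4 kcal/mol above the complex of the two partners; C7-C9 is 1.85 Å long (bond order 0.88), C6-O4 is 1.66 Å long (0.74), C7-C6 is 2.37 Å long (0.04). At 77% of that stretch the path is not yet at its end: the energy there lies 60.5 kcal/mol above the minimum at the product end of the path. Last comes a -9.1 kcal/mol reaction energy in electronic energy between the minima at the two ends of the path at B3LYP-D3(BJ)/def2-SVP in the gas phase.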